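At the reactant end of the path the molecule is an open chain, and the only ring it holds is the benzene ring. The step as drawn runs `C[C:3](=[O:8])[N-:5][N+:9]#[C:2]c1ccc([N+](=O)[O-])cc1>>C[c:3]1[o:8][c:2](-c2ccc([N+](=O)[O-])cc2)[n:9][n:5]1`.

The step drawn here, read from left to right, is a ring closure of an N-acyl nitrile imine to a 1,3,4-oxadiazole.

Reading the left-hand structure along its chain, C3 carries a methyl group, holds O8 by a double bond and is joined to N5. N5 bears a negative formal charge and is bonded to N9, which bears a positive formal charge. N9 is joined by a triple bond to C2, and C2 carries a benzene ring with a nitro group in the position opposite. The right-hand structure holds a new five-membered ring of one oxygen, two nitrogens and two carbons. The methyl group, the benzene ring and the nitro group are drawn alike on both sides.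

The new bond is C2-O8, which closes the ring. The drawing marks no bond as broken, and N5 and N9 stay bonded to each other. In the ring as drawn, C3-O8 drops to a single bond and N5-C3 rises to a double bond. C2-N9 is drawn as a triple bond on the left and as a ring bond on the right. What the drawing leaves open is where on the path the transition state lies and how high it stands. This discussion keeps to one path and to what was computed along it.

In what follows, the level is B3LYP-D3(BJ)/def2-SVP in the gas phase and the energies are given in electronic energy, unless something else is named; a barrier is counted from the minimum at the reactant end of the path. Throughout, bond orders are Wiberg bond orders in the IAO basis.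

The atoms to watch are C2 and O8. At 2% of the stretch of the path in which the bonds change the electronic energy at B3LYP-D3(BJ)/def2-SVP in the gas phase is 4.6 kcal/mol above the minimum at the reactant end of the path, with C2-O8 at 2.58 Å (bond order 0.10).

Where does the transition state lie? The transition state comes at 28% of the stretch of the path in which the bonds change. Judged by how far the bond changes have come, the transition state is early.

How far apart do C2 and O8 stand at that saddle point? At 28% of the stretch of the path in which the bonds change the electronic energy at B3LYP-D3(BJ)/def2-SVP in the gas phase is 5.8 kcal/mol above the minimum at the reactant end of the path, with C2-O8 at 2.32 Å (bond order 0.21).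

How high is the saddle point? The calculation gives a barrier of 5.8 kcal/mol in electronic energy above the minimum at the reactant end of the path at B3LYP-D3(BJ)/def2-SVP in the gas phase, beside a barrier of 4.2 kcal/mol in electronic energy above the minimum at the reactant end of the path at ωB97M-V/def2-TZVP//B3LYP-D3(BJ)/def2-SVP in the gas phase. The path runs in one stage.

Attention now returns to C2-O8. At 51% of the stretch of the path in which the bonds change the electronic energy at B3LYP-D3(BJ)/def2-SVP in the gas phase is 3.8 kcal/mol above the minimum at the reactant end of the path, with C2-O8 at 2.07 Å (bond order 0.40).

Further on, at 51% of that stretch the path is not yet at its end: the energy there lies 37.7 kcal/mol above the minimum at the product end of the path. The step as drawn has a reaction energy of -33.9 kcal/mol in electronic energy between the minima at the two ends of the path at B3LYP-D3(BJ)/def2-SVP in the gas phase. With the geometries unchanged, a better level, ωB97M-V/def2-TZVP, gives this step a reaction energy of -43.5 kcal/mol.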